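My calculation seems to give several barriers for one reaction, so which number is the barrier?

Start from the drawing: `C[N+:1](=[CH2:4])[N-:9]C(=O)C(F)(F)F.CO[CH:2]=[CH2:5]>>CO[C@H:2]1[N:9](C(=O)C(F)(F)F)[N:1](C)[CH2:4][CH2:5]1`. N1 carries a formal positive charge, a methyl group and a double bond to the methylene carbon C4. Next to it, N9 carries a formal negative charge and a carbonyl group that ends in a trifluoromethyl group. On the other partner, C2 bears the methoxy group, and C5 is a bare methylene end. Two bonds form, C4-C5 and N9-C2. C4-N1 drops to a single bond, and C5-C2 drops to a single bond. The product holds a five-membered ring.

The step drawn here, read from left to right, is a 1,3-dipolar cycloaddition of an azomethine imine to an alkene.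

The saddle point on this path has the exo shape. How high does it stand, in which kind of energy, and counted from where?

Let us fix a convention: the level is ωB97M-V/def2-TZVP//B3LYP-D3(BJ)/def2-SVP in the gas phase, the energies are given in electronic energy and a barrier is counted from the separated molecules, unless something else is named. On that footing, the calculation finds a barrier of 7.1 kcal/mol in electronic energy above the separated molecules at ωB97M-V/def2-TZVP//B3LYP-D3(BJ)/def2-SVP in the gas phase. The next kind of energy brings a barrier of 8.6 kcal/mol in electronic energy with zero-point energy above the separated molecules at ωB97M-V/def2-TZVP//B3LYP-D3(BJ)/def2-SVP in the gas phase. Then comes a barrier of 8.1 kcal/mol in enthalpy above the separated molecules at ωB97M-V/def2-TZVP//B3LYP-D3(BJ)/def2-SVP in the gas phase. One kind further on, we reach a barrier of 22.3 kcal/mol in free energy (harmonic, 1 atm) above the separated molecules at ωB97M-V/def2-TZVP//B3LYP-D3(BJ)/def2-SVP in the gas phase.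

The treatment of low modes after Grimme gives each vibration an entropy between that of a harmonic oscillator and that of a free rotor, nearer the rotor the softer the vibration, while zero-point energy and enthalpy stay harmonic. With that treatment, the saddle point stands at a barrier of 22.4 kcal/mol in free energy (low modes after Grimme, 1 atm) above the separated molecules at ωB97M-V/def2-TZVP//B3LYP-D3(BJ)/def2-SVP in the gas phase. A second standard state enters next, and the harmonic count gives a barrier of 20.4 kcal/mol in free energy (harmonic, 1 M) above the separated molecules at ωB97M-V/def2-TZVP//B3LYP-D3(BJ)/def2-SVP in the gas phase. The low-mode count in that standard state gives a barrier of 20.5 kcal/mol in free energy (low modes after Grimme, 1 M) above the separated molecules at ωB97M-V/def2-TZVP//B3LYP-D3(BJ)/def2-SVP in the gas phase.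

Now, where does the count begin? The two partners also form a complex, a minimum at the reactant end of the path. From there, the climb comes out as a barrier of 14.0 kcal/mol in electronic energy above the complex of the two partners at ωB97M-V/def2-TZVP//B3LYP-D3(BJ)/def2-SVP in the gas phase. The same saddle point also carries a barrier of 17.3 kcal/mol in free energy (harmonic, 1 atm) above the complex of the two partners at ωB97M-V/def2-TZVP//B3LYP-D3(BJ)/def2-SVP in the gas phase. How far apart do the two zeros lie? Counted from the complex of the two partners the barrier in electronic energy at B3LYP-D3(BJ)/def2-SVP in the gas phase is 9.5 kcal/mol higher than counted from the separated molecules. The depth of the complex is no sharp number here: in a double-zeta basis close partners borrow each other's basis functions, and that lowers both the complex and the transition state by a few kcal/mol against the separated molecules.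

That leaves the far end of the path, the product with its new ring.

The path closes with a reaction energy of -34.4 kcal/mol in electronic energy between the minima at the two ends of the path at ωB97M-V/def2-TZVP//B3LYP-D3(BJ)/def2-SVP in the gas phase.

Beside it stands a reaction energy of -30.7 kcal/mol in electronic energy between the minima at the two ends of the path at B3LYP-D3(BJ)/def2-SVP in the gas phase.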